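What does it cost to drive the step `CO[C@@]1(C)C[C@:9]2(C)[N:8]=[N:6][C@H:2]1[N:3]=[N:7]2>>CO[C@@]1(C)C[C:9](C)=[N:8][N:6]=[CH:2]1.[N:3]#[N:7]`, and what does its saddle point look like?

A forecaster who sees only these structures would fix first on the departing dinitrogen, which should be an exceptionally stable fragment to lose. To follow that thought, read the drawing slowly. C9 and C2 are the two bridgeheads, and three two-atom bridges join them: N7 with N3, N8 with N6, and a methylene with the carbon that bears the methoxy and methyl groups. C9 carries a methyl group, and C2 carries a hydrogen. In this step C9-N7 and N3-C2 break, so N3 and N7 leave as a pair. C9-N8 and C2-N6 rise to double bonds, N3-N7 rises to a triple bond, and N6-N8 drops to a single bond. What remains is `CO[C@]1(C)C=NN=C(C)C1`, a six-membered ring, beside `N#N`.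

The step drawn here, read from left to right, is a retro-Diels-Alder loss of dinitrogen from the bicyclic adduct of an azine and an alkene.

The forecaster reasoned that a step so strongly downhill should reach its transition state early. At such an early point the two breaking bonds should have stretched by a limited amount. The forecaster argued that the methyl group on C9 would stabilise any developing positive or radical-like character there, so C9-N7 should end up a little longer than N3-C2. The forecaster reasoned that a bicyclic azo skeleton like this should give up its nitrogen readily, and that the barrier should stay below what losing a hydrocarbon fragment would need.

Now for the calculation, and we will take the two stretching bonds one at a time. Begin with the bond at C9.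

Its optimised geometry shows a C9-N7 distance of 1.49 Å at the reactant end of the path and a C9-N7 distance of 1.84 Å at the transition state. The forecast of 2.05 Å for C9-N7 was 0.21 Å too long.

Then take the bond at C2, which has the same kind of job to do.

The calculation has an N3-C2 distance of 1.47 Å at the reactant end of the path and an N3-C2 distance of 1.78 Å at the transition state. The forecast of 2.00 Å for N3-C2 was 0.22 Å too long. Side by side, N3-C2 at the transition state, 1.78 Å, is shorter than C9-N7, 1.84 Å.

Lengths alone leave open how much of each bond is still there, so we need a second measure. The charges are IAO charges and the bond orders are of Wiberg's kind, in the IAO basis, at B3LYP-D3(BJ)/def2-SVP.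

The two breaking bonds stand at a C9-N7 bond order of 0.53 at the transition state and an N3-C2 bond order of 0.59. The links from C9 and C2 to the remaining nitrogens have a C9-N8 bond order of 1.26 and a C2-N6 bond order of 1.27. The departing nitrogen pair carries an N7-N3 bond order of 2.35, and the pair that stays carries an N6-N8 bond order of 1.54.

It also helps to look at the two nitrogens that leave. One of them holds -0.11 e on N7 at the reactant end of the path and -0.06 e on N7 at the transition state. Its partner holds -0.11 e on N3 at the reactant end of the path and -0.04 e on N3 at the transition state.

Now we can ask how far along the path the saddle point lies. C9-N7 has covered 44% of the way to its product bond order, and N3-C2 has covered 40% of the way to its product bond order. Over the pair, the two breaking bonds have made 42% of their change in bond order on average. The step has a synchronicity of 0.95 at the transition state. The blind forecast that the transition state would be early does not hold: the saddle point is central.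

That leaves your question about the cost, and for that we need energies. Unless something else is named, an energy here is a free energy (harmonic, 1 M) at ωB97M-V/def2-TZVP on geometries from B3LYP-D3(BJ)/def2-SVP in the gas phase, and a barrier is counted from the minimum at the reactant end of the path.

The step as a whole comes with a reaction energy of -45.7 kcal/mol in free energy (harmonic, 1 M) between the minima at the two ends of the path at ωB97M-V/def2-TZVP//B3LYP-D3(BJ)/def2-SVP in the gas phase.

The climb itself comes out as a barrier of 9.9 kcal/mol in free energy (harmonic, 1 M) above the minimum at the reactant end of the path at ωB97M-V/def2-TZVP//B3LYP-D3(BJ)/def2-SVP in the gas phase.

The blind forecast of 20.0 kcal/mol for the barrier in free energy (harmonic, 1 M) above the minimum at the reactant end of the path at ωB97M-V/def2-TZVP//B3LYP-D3(BJ)/def2-SVP in the gas phase was 10.1 kcal/mol too high.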